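Read from the left of `CCC[NH2+:1][C@@](OCC(F)(F)F)([C@]1(O)C=C[C@@H](O)[C@H](OC(=O)/C=C/c2ccc(O)c(O)c2)C1)[O-:4].c1cc[nH:3][c:6](=[O:8])c1>>CCC[NH:1][C@@](OCC(F)(F)F)([C@]1(O)C=C[C@@H](O)[C@H](OC(=O)/C=C/c2ccc(O)c(O)c2)C1)[OH:4].c1cc[n:3][c:6]([OH:8])c1`, the substrate carries its reacting atoms on one tetrahedral carbon: N1, with a formal positive charge, and O4, with a formal negative charge. That carbon also bears a trifluoroethoxy group and a ring carbon with a hydroxyl group of its own. N1 holds a propyl group and two hydrogens, one of them H1. In the pyridone, N3 bears H3, and C6, next to N3, bears O8 as a carbonyl oxygen. N3 and O8 flank one carbon, as N1 and O4 do in the substrate. On the right of the arrow, the former H3 sits on O4 and the former H1 sits on O8; N1 is a neutral amine nitrogen, N3 is a ring nitrogen with no hydrogen, and both formal charges are gone. Two bonds form, O4-H3 and H1-O8, and two break, N1-H1 and N3-H3. O8-C6 drops to a single bond. The drawing shows a proton relay via 2-pyridone that turns a zwitterionic tetrahedral adduct into the neutral form.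

What does the transition state look like? Do the two transferring hydrogens stand at like distances from their nitrogens? Which oxygen lies nearer to its incoming hydrogen? How far has the carbon-oxygen bond of the pyridone changed? Wiberg bond orders come from GFN2-xTB. The reactant has N1-H1 at 1.05 Å at the path's start, with N3-H3 of length 1.05 Å at the reactant end of the path. For the two nitrogen-hydrogen bonds at the saddle point, N3-H3 at the saddle point, 1.34 Å, is longer than N1-H1, 1.12 Å. This pair carries an N1-H1 bond order of 0.66 at the transition state and an N3-H3 bond order of 0.37. On the oxygen side, O4-H3 in the transition state, 1.15 Å, is shorter than H1-O8, 1.44 Å. The two new bonds show an O4-H3 bond order of 0.50 at the saddle point, with an H1-O8 bond order of 0.22. For the carbonyl bond of the pyridone, the same structure has an O8-C6 bond order of 1.36. The product has O4-H3 of length 0.99 Å at the path's end and H1-O8 measuring 1.00 Å in the path's last minimum.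

How high does the energy stand at this saddle point? Barriers count from the reactant-side minimum, as gas-phase electronic energy, if nothing else is said; in that minimum the molecules lie together as one complex. A neural network potential named OrbMol v2 produced both geometries and energies. The step has a barrier of 4.4 kcal/mol. Where does the step finish in energy? Its balance is a reaction energy that comes to -2.3 kcal/mol between the two end minima, the products staying together as one complex. One starting conformer lies behind the barrier. The potential approximates ωB97M-V with def2-TZVPD. The energy of the saddle point was lowered by three tenths of a kcal/mol, to match DFT on like steps.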